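The bromo member: `CO[C:5]1=[CH:9][C@H:7]2[O:2][C:1](=O)[C@@H:4]1[C:3](Br)=[C:10]2C>>CO[c:5]1[cH:9][cH:7][c:10](C)[c:3](Br)[cH:4]1.O=[C:1]=[O:2]`. The methoxy member: `CO[C:5]1=[CH:9][C@H:7]2[O:2][C:1](=O)[C@@H:4]1[C:3](OC)=[C:10]2C>>CO[c:5]1[cH:9][cH:7][c:10](C)[c:3](OC)[cH:4]1.O=[C:1]=[O:2]`. The pair shown is made of two reactions of a single class: from left to right as drawn, a retro-Diels-Alder loss of carbon dioxide from the bicyclic adduct of a 2-pyrone and an alkyne each time.

The bromo member and the methoxy member both have the same bicyclic frame on the left-hand side, with C4 and C7 as its two bridgeheads. Three bridges of two atoms each join these bridgeheads: C5 and C9, with a double bond between them; C3 and C10, also with a double bond; and C1 and O2, where C1 carries a carbonyl oxygen. Each right-hand side holds two molecules, a benzene ring and carbon dioxide. The atoms C4, C5, C9, C7, C10 and C3 make up that ring, and C1 and O2 belong to the carbon dioxide. Two bonds break in each reaction, C4-C1 and C7-O2. O2-C1 rises to a double bond. C5-C9 and C3-C10 are double on the left-hand side; on the right-hand side these two, along with C4-C5, C4-C3, C9-C7 and C7-C10, are the bonds of the benzene ring. One group is changed: C3 carries a bromine atom in the bromo member and a methoxy group in the methoxy member. On the left-hand side that group sits on one end of the double bond C3-C10, next to C4, an end of the broken C4-C1. On the right-hand side it sits on C3 of the benzene ring, between C4 and C10.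

The four reaction energies are electronic energies, computed at B3LYP-D3(BJ)/def2-SVP; reaction energies are ranked with their signs, the more negative being the lower, and not ranked at 1.0 kcal/mol or less apart; the four numbers rest on the structures optimised in the gas phase; either member's reaction energy is a difference between the separate, relaxed molecules of the two sides: right-hand side less left-hand side. For the reaction energy in the gas phase the calculation returns -43.7 kcal/mol for the bromo member and -46.6 kcal/mol for the methoxy member, so that the methoxy member lies 2.9 kcal/mol lower. In a conductor-like polarizable continuum model of acetonitrile, -40.7 kcal/mol is computed as the reaction energy of the bromo member, -43.5 kcal/mol as that of the methoxy member; the two differ by 2.8 kcal/mol, with the methoxy member the lower. On paper, the methoxy member's reaction forwards and the bromo member's backwards add up to an exchange, whose energy is the methoxy member's reaction energy less the bromo member's. The shifts from the gas phase to the conductor-like model of acetonitrile are +3.0 kcal/mol (the bromo member) and +3.1 kcal/mol (the methoxy member); with its sign, the difference is -2.9 kcal/mol before and -2.8 kcal/mol after the change, 0.1 kcal/mol apart. For this class the count runs over 326 pairs, which draw on 245 reactions: by size, reaction energies shift by 3.1 kcal/mol in the median and differences change by 0.3 kcal/mol; eight in ten differences change by no more than 0.5 kcal/mol; 247 pairs can be ranked in the gas phase, and in the conductor-like model of acetonitrile the ranking is unchanged in 234, reversed in none and lost, as too close, in 13; that count includes this pair. If a further pair from the class is to be judged, carry the difference in the gas phase over unchanged; eight times out of ten the difference in the conductor-like model of acetonitrile lies within 0.5 kcal/mol of that; in 234 of the 247 ranked pairs the lower member stays the same; single reaction energies are shifted at least twice as much, 3.1 kcal/mol against 0.3 kcal/mol in the median; the counts compare one setting with the other and give no verdict on the continuum model. Carried over unchanged, this pair's difference would be off by 0.1 kcal/mol, within the 0.5 kcal/mol allowed; and the methoxy member keeps the lower reaction energy from the gas phase to the conductor-like model of acetonitrile.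

How often such an estimate holds was counted on some computed cases of the class; for further cases it may hold less often.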